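Which bonds must go, and which change, in `O=[C:8]1[CH2:6]/[C:7](=C\c2ccoc2)[O:4]1>>O=[C:8]=[CH2:6].C(c1ccoc1)=[C:7]=[O:4]`? As drawn, from left to right, this step is a [2+2] cycloreversion of a 4-alkylidene beta-lactone to two ketenes.

What is lost? C6-C7 breaks and C8-O4 breaks. These two bonds lie opposite each other in the four-membered ring of C8, C6, C7 and O4.

What is new on the product side? C6-C8 rises to a double bond, and O4-C7 rises to a double bond. Each of these atom pairs is joined by a single bond in the ring of the reactant.

What is the reactant? The molecule `O=[C:8]1[CH2:6]/[C:7](=C\c2ccoc2)[O:4]1` is a lactone: O4 is the ring oxygen, bonded to the carbonyl carbon C8 and to C7.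

What sits at the reacting atoms? C8 carries the carbonyl oxygen. C6 is a methylene carbon. C7 carries an exocyclic double bond to a carbon that bears one hydrogen and a furan ring, attached through a ring carbon with no bond to the furan oxygen.

What are the products? One product, `[CH2:6]=[C:8]=O`, is the unsubstituted ketene, with C8 as its central carbon and C6 as its methylene end. The other, `[O:4]=[C:7]=Cc1ccoc1`, is a ketene with C7 as its central carbon and O4 as its oxygen; its end carbon bears the furan ring and one hydrogen.

The geometries come from B3LYP-D3(BJ)/def2-SVP and stay the same at both levels; each reaction energy is taken between the separate, relaxed molecules of the two sides; the energies are electronic, in the gas phase. The reaction energy of this step is 28.2 kcal/mol at M06-2X/def2-TZVP, 29.2 kcal/mol at ωB97M-V/def2-TZVP; that is a shift of +1.0 kcal/mol. Among the 54 steps counted for this class, the same change of level shifts the reaction energy by +1.3 kcal/mol in the median, by +0.9 kcal/mol to +2.4 kcal/mol in eight of ten; among those counted, this step lies inside that span. For a further step of this class, the estimate of the reaction energy at ωB97M-V/def2-TZVP is the value at M06-2X/def2-TZVP plus 1.3 kcal/mol, usually to within 1.1 kcal/mol (how far that span reaches from its median); the margin tells how well the one level can stand in for the other in this class, not how accurate either is. For this step the rule yields 28.2 kcal/mol plus 1.3 kcal/mol, that is 29.5 kcal/mol, where ωB97M-V/def2-TZVP gives 29.2 kcal/mol; the difference, 0.3 kcal/mol, is inside the margin.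

How often such an estimate holds was counted on some computed cases of the class; for further cases it may hold less often.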